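`COC(=O)[c:4]1[n:5][n:1][cH:11][n:6][n:2]1.CCOC(=O)[C:3]#[CH:7]`

What does it take to make the bonds C4-C3 and C11-C7 in the step `COC(=O)[c:4]1[n:5][n:1][cH:11][n:6][n:2]1.CCOC(=O)[C:3]#[CH:7]>>CCOC(=O)[C:3]1=[CH:7][C@@H:11]2[N:1]=[N:5][C@@:4]1(C(=O)OC)[N:2]=[N:6]2`, and what happens to the bonds around them? The step drawn here, read from left to right, is a Diels-Alder reaction of an azine with an alkyne.

Two bonds form, C4-C3 and C11-C7, and the drawing marks no bond as broken. The left side holds two molecules. One is a six-membered ring of four nitrogen atoms and two carbon atoms, with the nitrogen atoms in two adjacent pairs. The other is an open chain with a carbon-carbon triple bond at its end, capped by an ethyl ester group. The right side holds one molecule with a bridged ring system.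

In the ring, C4 carries a methyl ester group and C11 a hydrogen atom, and these two carbon atoms lie opposite each other. In the chain, C3 carries the ethyl ester group and C7 a hydrogen atom. The new bond C4-C3 joins the two carbon atoms with ester groups, and the new bond C11-C7 joins the two with hydrogen atoms.

On the right side, C4 and C11 are bridgeheads, linked by three bridges of two atoms each: C3 and C7, N5 and N1, N2 and N6. Both are stereocentres, and the drawing fixes their configuration. C3-C7 drops from a triple to a double bond. C4-N2, C4-N5, N6-C11 and N1-C11 each drop to a single bond. N2-N6 and N5-N1 each rise to a double bond.

Both reaction energies are taken between the separate, relaxed molecules of the two sides, the reactant side's energy being taken off the product side's; the class is one in which two molecules become one; energies, geometries and harmonic frequencies alike come from B3LYP-D3(BJ)/def2-SVP, gas phase; free energies are for ideal gases at 298.15 K, each species at 1 atm; the entropy term of a correction is minus that temperature times the change of entropy, so a loss of entropy gives it a plus sign. For this step the calculation gives a reaction energy of -49.1 kcal/mol in electronic energy and of -31.0 kcal/mol in free energy: its correction is +18.1 kcal/mol. The entropy term alone comes to +16.1 kcal/mol: the product is one molecule where two moved and turned freely, and that motion is now vibration; zero-point energy and thermal enthalpy make up the other +2.0 kcal/mol of the correction. For the 30,148 computed steps of whatever class in which two molecules become one, the largest with 28 non-hydrogen atoms, the corrections have +18.1 kcal/mol as their median, and four in five of them lie from +16.0 kcal/mol to +19.8 kcal/mol; without a class to go by, the rule by the count of molecules gives the estimate: the electronic reaction energy plus 18.1 kcal/mol, with a margin of 2.1 kcal/mol. The margin is too narrow for some kinds of joining, though, whose correction is only about 15 kcal/mol. Narrowed to this class (182 counted steps) the median correction is +17.7 kcal/mol and four in five fall between +15.7 kcal/mol and +19.3 kcal/mol; this step lies inside that range. The reaction energy in free energy of a further step of this class is estimated as its electronic reaction energy plus 17.7 kcal/mol, the margin being 2.0 kcal/mol (how far that range reaches from its median: at least four in five of the counted steps stay within that margin); what the margin covers is the correction's spread, not the error of a reaction energy. For this step the estimate by the count of molecules, -31.0 kcal/mol, meets the computed value to the tenth. The class's rule, worked likewise: -49.1 kcal/mol plus 17.7 kcal/mol gives -31.4 kcal/mol, and that lies 0.4 kcal/mol from the computed -31.0 kcal/mol, inside the class's margin of 2.0 kcal/mol; on this step the rule by the count of molecules is the closer of the two.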